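`C=N[NH:7][NH2:3].N[C:2]#[N:6]`

Two bonds have to be made and two broken in this step, all of them to hydrogen: C2-H7 and N6-H3 form, H7-N7 and H3-N3 break. H7 passes from N7 of `C=N[NH:7][NH2:3]` to C2 of `[N:6]#[C:2]N`, and H3 passes from N3 to N6. N7-N3 rises to a double bond in `[H]/[N:3]=[N:7]/N=C`, and C2-N6, a triple bond in `[N:6]#[C:2]N`, becomes a double bond in `[H]/[N:6]=[CH:2]/N`. At the saddle point the reacting atoms C2, N6, H3, N3, N7 and H7 form a ring of six atoms. That saddle point and the minima on both sides were optimised at B3LYP-D3(BJ)/def2-SVP in the gas phase; every other level discussed here is a single point on those same structures.

A barrier is always a barrier at some level, and for this saddle point two matters stand open. How far does the number differ when the level is exchanged on these structures? And how high is the barrier at each level? For the figures that come, the level is B3LYP-D3(BJ)/def2-SVP in the gas phase and the energies are given in electronic energy, unless something else is named; a barrier is counted from the separated molecules.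

Begin with the dispersion term, which separates B3LYP/def2-SVP from the level of the geometries: at B3LYP-D3(BJ)/def2-SVP, in electronic energy, the D3(BJ) dispersion term lowers the barrier, counted from the separated molecules, by 3.7 kcal/mol. The next level differs from that of the geometries in both functional and basis set. Going from B3LYP-D3(BJ)/def2-SVP to M06-2X/def2-TZVP//B3LYP-D3(BJ)/def2-SVP, in electronic energy in the gas phase, raises the barrier, counted from the separated molecules, by 12.5 kcal/mol. The remaining level also differs in both respects. For it, going from B3LYP-D3(BJ)/def2-SVP to ωB97M-V/def2-TZVP//B3LYP-D3(BJ)/def2-SVP, in electronic energy in the gas phase, raises the barrier, counted from the separated molecules, by 12.0 kcal/mol.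

Those are differences between levels. The heights themselves remain to be stated, in the same order, for the one saddle point at which H7 and H3 are in transit. On the geometries optimised at B3LYP-D3(BJ)/def2-SVP, the saddle point's and those of the minima on both sides, the barrier in electronic energy above the separated molecules in the gas phase comes to 29.2 kcal/mol at B3LYP-D3(BJ)/def2-SVP, 32.9 kcal/mol at B3LYP/def2-SVP, 41.6 kcal/mol at M06-2X/def2-TZVP and 41.1 kcal/mol at ωB97M-V/def2-TZVP.

Now the reaction energies, which set `C=NNN` and `N#CN` against `[H]/N=N/N=C` and `[H]/N=C/N`, again in the same order of levels. The calculation gives a reaction energy of 1.1 kcal/mol in electronic energy between the separate, relaxed molecules of the two sides at B3LYP-D3(BJ)/def2-SVP in the gas phase. Beside it stands a reaction energy of 0.8 kcal/mol in electronic energy between the separate, relaxed molecules of the two sides at B3LYP/def2-SVP//B3LYP-D3(BJ)/def2-SVP in the gas phase. For the two remaining levels, the single points yield a reaction energy of 3.4 kcal/mol in electronic energy between the separate, relaxed molecules of the two sides at M06-2X/def2-TZVP//B3LYP-D3(BJ)/def2-SVP in the gas phase, and a reaction energy of 0.8 kcal/mol in electronic energy between the separate, relaxed molecules of the two sides at ωB97M-V/def2-TZVP//B3LYP-D3(BJ)/def2-SVP in the gas phase.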